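`CC(C)[C@H:8]1[CH:4]=[C:3](C(F)(F)F)[O:7]1>>CC(C)/[CH:8]=[CH:4]/[C:3](C(F)(F)F)=[O:7]`

`FC(F)(F)[C:3]1=[CH:4][C@@H:8](C2CC2)[O:7]1>>FC(F)(F)[C:3](/[CH:4]=[CH:8]/C1CC1)=[O:7]`

The two reactions drawn here belong to one class: read from left to right, each is a four-electron ring opening of a 2H-oxete.

A single change separates the two structures: the group on C8 is an isopropyl group in the isopropyl member and a cyclopropyl group in the cyclopropyl member. Each reactant is a four-membered ring of one oxygen and three carbons, with one carbon-carbon double bond inside the ring. Within that ring O7 is bonded to C3 and to C8, and C3 is doubly bonded to C4, which is joined to C8. C3 also carries a trifluoromethyl group, C4 one hydrogen, and C8 one hydrogen beside the changed group. In both reactions O7-C8 breaks and the ring opens. In the same step C3-C4 drops to a single bond, C4-C8 rises to a double bond, and O7-C3 rises to a double bond. The changed group sits directly on a reacting atom: C8 is one end of the bond that breaks and one end of the new carbon-carbon double bond. Each product is an open chain, a trifluoromethyl ketone with its carbonyl at C3 and an E double bond between C4 and C8.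

Each structure is the one optimised at B3LYP-D3(BJ)/def2-SVP, whatever the level of its energy; for either member a barrier is the height above the reactant at its lowest located minimum; the kind of energy and the medium stay the same throughout: electronic energy, in the gas phase; no lower barrier is named where the two lie within 1.0 kcal/mol.

At B3LYP-D3(BJ)/def2-SVP the barrier is 22.9 kcal/mol for the isopropyl member and 17.5 kcal/mol for the cyclopropyl member; between the two lies a gap of 5.4 kcal/mol, the cyclopropyl member being the lower.

The isopropyl member's barrier stands at 25.8 kcal/mol and the cyclopropyl member's at 20.4 kcal/mol at ωB97M-V/def2-TZVP: the cyclopropyl member has the lower one, by 5.4 kcal/mol.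

The isopropyl member's barrier moves by +2.9 kcal/mol from B3LYP-D3(BJ)/def2-SVP to ωB97M-V/def2-TZVP, the cyclopropyl member's by +2.9 kcal/mol: taken as the cyclopropyl member's barrier less the isopropyl member's, the gap is -5.4 kcal/mol before the change and after, no move to the tenth.

Over 368 counted pairs, made of 264 reactions of this class, the same change of level moves a barrier by 3.5 kcal/mol in the median and a pair's gap by 0.3 kcal/mol, sizes without sign; eight of ten gaps move by 1.5 kcal/mol or less; among the 296 pairs with a called gap at B3LYP-D3(BJ)/def2-SVP the order is the same at ωB97M-V/def2-TZVP for 279, the other way round for none and too close to call for 17; this pair is one of those counted.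

For a further pair of this class, take the gap at B3LYP-D3(BJ)/def2-SVP as the estimate of the gap at ωB97M-V/def2-TZVP, usually to within 1.5 kcal/mol; the barriers themselves move at least twice as far: 3.5 kcal/mol in the median against 0.3 kcal/mol; these numbers leave aside how near either level comes to the truth.

With 0.0 kcal/mol, the move of this pair's gap lies within the 1.5 kcal/mol that eight of ten keep; the order of the two holds, with the cyclopropyl member the lower at B3LYP-D3(BJ)/def2-SVP as at ωB97M-V/def2-TZVP.

How often such an estimate holds was counted on some computed cases of the class; for further cases it may hold less often.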